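Which bonds have to be made and broken in `CC/[CH:5]=[CH:2]/[CH2:6][SiH:3](C)C>>CC[C@H:5]([CH:2]=[CH2:6])[SiH:3](C)C`?

As drawn, from left to right, this step is a 1,3-silyl shift of an allylsilane.

Si3-C5 forms and Si3-C6 breaks. Silicon therefore exchanges one carbon partner for another: it loses its bond to C6 and gains a new bond to C5. Its other three substituents stay in place, so Si3 bears two methyl groups and one hydrogen on both sides of the arrow.

What happens to the carbon atoms between those two sites? C5, C2 and C6 make up a chain of three carbons, with C2 in the middle, bonded to C5 and to C6 on both sides of the arrow. In the reactant, the double bond lies between C5 and C2, and C6 is a methylene group joined to C2 by a single bond. C6-C2 rises to a double bond. C2-C5 drops to a single bond.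

What sits at the reacting atoms in the reactant? C5 bears an ethyl group and one hydrogen, C2 bears one hydrogen, and C6 bears two hydrogens as well as silicon. The double bond is drawn trans, with the ethyl group on C5 and the methylene group C6 on opposite sides. No bond within the ethyl group changes.

What is new in the product? C5 now bears silicon, the ethyl group, one hydrogen and C2: four different groups, which make it a stereocentre, drawn with one configuration. C6 is a terminal methylene group, and with C2 it forms a vinyl group on C5.

Geometries from B3LYP-D3(BJ)/def2-SVP; on them electronic energies in the gas phase, barriers from the reactant at its lowest located minimum. This step's barrier reads 51.2 kcal/mol at B3LYP-D3(BJ)/def2-SVP and 49.1 kcal/mol at ωB97M-V/def2-TZVP, a move by -2.1 kcal/mol. The class's own record, 34 steps computed alike: a median move of -1.7 kcal/mol, eight of ten from -2.7 kcal/mol to -0.1 kcal/mol: this step lies inside that span. Add the class's median to a barrier at B3LYP-D3(BJ)/def2-SVP: in eight of ten or more of these steps the sum lay within 1.6 kcal/mol of the barrier at ωB97M-V/def2-TZVP; on a next step of the class allow for as much. This step's own sum, 49.5 kcal/mol, misses its barrier at ωB97M-V/def2-TZVP by 0.4 kcal/mol: within the allowance.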